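`C/[N+:3]([CH2-:5])=[CH:4]/[C:9](C)=O.CO[C:8](C)=[CH2:1]`

The question is what exchanging the methoxy group on C8 for a trifluoromethyl group does to the barrier and the transition state of this ring-forming step. The methoxy member is drawn as `C/[N+:3]([CH2-:5])=[CH:4]/[C:9](C)=O.CO[C:8](C)=[CH2:1]>>CO[C@@:8]1(C)[C@@H:4]([C:9](C)=O)[N:3](C)[CH2:5][CH2:1]1` and the trifluoromethyl member as `C/[N+:3]([CH2-:5])=[CH:4]/[C:9](C)=O.C[C:8](C(F)(F)F)=[CH2:1]>>C[N:3]1[CH2:5][CH2:1][C@:8](C)(C(F)(F)F)[C@@H:4]1[C:9](C)=O`. The dipole `[CH2-:5]/[N+:3](C)=[CH:4]\[C:9](C)=O` is common to both members; it carries a methyl group on N3 and an acetyl group on C4, and C5 is a methylene end. The alkene `[CH2:1]=[C:8](C)OC` carries a methyl and a methoxy group on C8, the alkene `[CH2:1]=[C:8](C)C(F)(F)F` a methyl and a trifluoromethyl group on the same atom, and in both C1 is a methylene end. Two bonds form, C4-C8 and C5-C1, and C8-C1 and N3-C4 each drop to a single bond. Each product holds a ring of five atoms. The group that changes sits directly on C8, an atom that gains a bond; C1, its partner in the alkene, gains the other new bond.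

How high is the barrier in each member? How far has each new bond come at the transition state? What charge sits on the reacting carbons?

For what comes now, unless the sentence names something else, read every energy as electronic energy at ωB97M-V/def2-TZVP on geometries from B3LYP-D3(BJ)/def2-SVP in the gas phase and every barrier as measured from the separated molecules. On the barrier, going from the methoxy member to the trifluoromethyl member lowers the barrier in electronic energy above the separated molecules at ωB97M-V/def2-TZVP//B3LYP-D3(BJ)/def2-SVP in the gas phase by 2.0 kcal/mol, from 9.2 kcal/mol to 7.2 kcal/mol. Beside this, the barrier in electronic energy above the separated molecules at B3LYP-D3(BJ)/def2-SVP in the gas phase for the methoxy member, 2.7 kcal/mol, is higher than that for the trifluoromethyl member, 1.5 kcal/mol.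

The look at the transition states goes one bond at a time. Charges are IAO charges and bond orders are Wiberg bond orders in the IAO basis, at B3LYP-D3(BJ)/def2-SVP. The methoxy group and the trifluoromethyl group both stand on C8. The bond to take up now is C4-C8. In the calculation, C4-C8 has covered 17% of the way to its product bond order at the transition state of the methoxy member, and C4-C8 has covered 22% of the way to its product bond order at the transition state of the trifluoromethyl member. How far has C5-C1, at the methylene end of the alkene, come in each member? The share of its change in bond order that C5-C1 has made at the transition state of the trifluoromethyl member, 37%, is smaller than that at the transition state of the methoxy member, 47%. Within the methoxy member, C5-C1 is further along than C4-C8 at the transition state of the methoxy member. As for the place on the path, the transition state is early in both members.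

What charges do the reacting carbons carry at the transition state? At the atom bearing the group, the charge on C8 at the transition state of the trifluoromethyl member, -0.07 e, is more negative than that at the transition state of the methoxy member, 0.23 e. At its alkene neighbour, the charge on C1 at the transition state of the methoxy member, -0.36 e, is more negative than that at the transition state of the trifluoromethyl member, -0.29 e. On the dipole side, the charge on C4 at the transition state of the methoxy member, -0.23 e, is more negative than that at the transition state of the trifluoromethyl member, -0.19 e, and the charge on C5 at the transition state of the trifluoromethyl member, -0.20 e, is more negative than that at the transition state of the methoxy member, -0.16 e.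

Where does each step end? For the two products, the reaction energy in electronic energy between the separate, relaxed molecules of the two sides at ωB97M-V/def2-TZVP//B3LYP-D3(BJ)/def2-SVP in the gas phase for the methoxy member, -50.2 kcal/mol, is higher than that for the trifluoromethyl member, -55.2 kcal/mol.

Does the progress of C5-C1 at the transition state go along with the barrier in this pair?

In this pair the lower barrier in electronic energy above the separated molecules at ωB97M-V/def2-TZVP//B3LYP-D3(BJ)/def2-SVP in the gas phase goes with the smaller share of its change in bond order that C5-C1 has made at the transition state.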